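Bonds first. In `O=C1CC[CH:6]=[C:10]1Br.C1CC1[C:9](=[O:5])[O:1][OH:2]>>O=C1CC[C@@H:6]2[C@@:10]1(Br)[O:2]2.C1CC1[C:9]([OH:5])=[O:1]` I need C6-O2, C10-O2 and H2-O5 to form, and O2-H2 and O2-O1 to break. As drawn, from left to right, this step is an epoxidation of an alkene by a peracid (the Prilezhaev reaction).

I read the left side. `O=C1CC[CH:6]=[C:10]1Br` is a five-membered ring ketone. C6 and C10 are its double-bonded carbons. C10 carries the bromine and is joined to the carbonyl carbon. C6 carries one hydrogen. `[O:5]=[C:9]([O:1][OH:2])C1CC1` is a peracid with a cyclopropane ring. That ring stands on C9. C9 holds O5 by a double bond and O1 by a single bond. O1 is joined to O2, and O2 carries H2.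

Now the right side. A new three-membered ring appears in `O=C1CC[C@H:6]2[O:2][C@@:10]12Br`. Its atoms are O2, C6 and C10. C10 keeps the bromine. `[O:1]=[C:9]([OH:5])C1CC1` has the former H2 on O5, and O1 stands as the double-bonded oxygen on C9. O2 and O1 end up in different molecules. As drawn, O1-C9 rises to a double bond, C9-O5 drops to a single bond, and C6-C10 drops to a single bond. I commit to that bookkeeping.

Two conventions come in now. Unless something else is named, an energy here is an electronic energy at B3LYP-D3(BJ)/def2-SVP in the gas phase and a barrier is counted from the complex of the two partners. By bond order is meant the Wiberg bond order in the IAO basis.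

I watch O2 and its partners in the changing bonds: C6, C10, H2 and O1. Once 4% of the stretch of the path in which the bonds change lies behind, the electronic energy at B3LYP-D3(BJ)/def2-SVP in the gas phase has come to 10.3 kcal/mol above the complex of the two partners; C6-O2 measures 2.22 Å (bond order 0.08), C10-O2 measures 2.58 Å (0.04), H2-O5 measures 1.71 Å (0.11), O2-H2 measures 1.00 Å (0.75), O2-O1 measures 1.49 Å (0.91).

Where does the transition state lie? 33% of the stretch of the path in which the bonds change lies before the transition state. How high is it? The calculation finds a barrier of 21.8 kcal/mol at B3LYP-D3(BJ)/def2-SVP in the gas phase, in electronic energy, above the complex of the two partners, with a barrier of 33.6 kcal/mol at ωB97M-V/def2-TZVP//B3LYP-D3(BJ)/def2-SVP in the gas phase, in electronic energy, above the complex of the two partners right beside it. How far have the changing bonds come there? Judged by how far the bond changes have come at the transition state, 28% on average (under 40% early, over 60% late), the transition state is early; the per cent of the stretch says where it lies on the way, which is another measure. Which of the two new bonds at O2 has come further? At the transition state, C6-O2 is further along than C10-O2. And O2-O1 against C6-O2? C6-O2 and O2-O1 are about equally far along at the transition state.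

Do the bonds change together or one after the other? Along the path C6-O2 changes before C10-O2. Along the path C6-O2 and O2-O1 change together. What about H2? Along the path H2-O5 and O2-H2 change together, and along the path O2-H2 lags behind O2-O1. The path has a single stage.

Now I look at C10 and H2 again, with O1 beside them. Once 99% of the stretch of the path in which the bonds change lies behind, the electronic energy at B3LYP-D3(BJ)/def2-SVP in the gas phase has come to 23.4 kcal/mol below the complex of the two partners; C6-O2 measures 1.40 Å (bond order 0.94), C10-O2 measures 1.68 Å (0.75), H2-O5 measures 0.99 Å (0.72), O2-H2 measures 1.62 Å (0.14), O2-O1 measures 2.41 Å (0.02). From the point at 99% of that stretch the energy has 23.6 kcal/mol yet to fall to the minimum at the product end of the path. The calculation gives a -47.0 kcal/mol reaction energy at B3LYP-D3(BJ)/def2-SVP in the gas phase, in electronic energy, between the minima at the two ends of the path.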